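`Cl[Si:5]Cl.CC(C)[SiH:4](C)C`

Si5 carries two chlorine atoms and no other substituent. Si4 carries an isopropyl group, two methyl groups and the hydrogen H4. The reaction as drawn is `Cl[Si:5]Cl.CC(C)[SiH:4](C)C>>CC(C)[Si:4](C)(C)[SiH:5](Cl)Cl`. Reading the two sides against each other, Si5-Si4 forms, Si5-H4 forms and Si4-H4 breaks. Both chlorine atoms stay on Si5, and the isopropyl and methyl groups stay on Si4. The step drawn here, read from left to right, is an insertion of a silylene into the Si-H bond of a hydrosilane.

A sceptic stops at the phrase "the barrier". What kind of energy is meant? Counted from which starting point? Does the figure stay put when either choice is changed? A convention has to come before any figure: unless something else is named, an energy here is an electronic energy at ωB97M-V/def2-TZVP on geometries from B3LYP-D3(BJ)/def2-SVP in the gas phase and a barrier is counted from the separated molecules. The calculation finds an 11.1 kcal/mol barrier at ωB97M-V/def2-TZVP//B3LYP-D3(BJ)/def2-SVP in the gas phase, in electronic energy, above the separated molecules.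

What has to be known next is what the vibrations do to that figure. Zero-point energy is the energy of vibration that every molecule retains in its lowest vibrational state. With that term included, the saddle point carries an 11.5 kcal/mol barrier at ωB97M-V/def2-TZVP//B3LYP-D3(BJ)/def2-SVP in the gas phase, in electronic energy with zero-point energy, above the separated molecules. And enthalpy? The answer here is an 11.3 kcal/mol barrier at ωB97M-V/def2-TZVP//B3LYP-D3(BJ)/def2-SVP in the gas phase, in enthalpy, above the separated molecules. Two molecules enter this step and one leaves it. What does free energy say, then? The saddle point stands at a 23.4 kcal/mol barrier at ωB97M-V/def2-TZVP//B3LYP-D3(BJ)/def2-SVP in the gas phase, in free energy (harmonic, 1 atm), above the separated molecules. The low modes deserve a separate look, and their treatment after Grimme brings a 24.3 kcal/mol barrier at ωB97M-V/def2-TZVP//B3LYP-D3(BJ)/def2-SVP in the gas phase, in free energy (low modes after Grimme, 1 atm), above the separated molecules. The standard state is a further choice to question. A change of standard state brings a 21.5 kcal/mol barrier at ωB97M-V/def2-TZVP//B3LYP-D3(BJ)/def2-SVP in the gas phase, in free energy (harmonic, 1 M), above the separated molecules and a 22.5 kcal/mol barrier at ωB97M-V/def2-TZVP//B3LYP-D3(BJ)/def2-SVP in the gas phase, in free energy (low modes after Grimme, 1 M), above the separated molecules.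

Every one of these figures has started from the separated molecules. The two partners can also meet in a complex, and that minimum at the reactant end of the path offers a second zero. Where does the saddle point stand from there? The electronic figure is a 17.5 kcal/mol barrier at ωB97M-V/def2-TZVP//B3LYP-D3(BJ)/def2-SVP in the gas phase, in electronic energy, above the complex of the two partners. In free energy, the calculation has a 17.8 kcal/mol barrier at ωB97M-V/def2-TZVP//B3LYP-D3(BJ)/def2-SVP in the gas phase, in free energy (harmonic, 1 atm), above the complex of the two partners. How far apart do the two zeros lie? Counted from the complex of the two partners the barrier in electronic energy at B3LYP-D3(BJ)/def2-SVP in the gas phase is 12.4 kcal/mol higher than counted from the separated molecules. The depth of the complex is no sharp number here: in a double-zeta basis close partners borrow each other's basis functions, and that lowers both the complex and the transition state by a few kcal/mol against the separated molecules.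

What remains is where the step leads. Si5 ends up bonded to both chlorine atoms, to Si4 and to the former H4. The step has a -27.3 kcal/mol reaction energy at ωB97M-V/def2-TZVP//B3LYP-D3(BJ)/def2-SVP in the gas phase, in electronic energy, between the minima at the two ends of the path. The calculation also finds a -25.6 kcal/mol reaction energy at B3LYP-D3(BJ)/def2-SVP in the gas phase, in electronic energy, between the minima at the two ends of the path.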